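`O=[S:6]1(=O)[CH2:7][CH:1]=[CH:2][C@H:9]1Oc1ccccc1>>O=[S:6]=O.c1ccc(O/[CH:9]=[CH:2]\[CH:1]=[CH2:7])cc1`

`O=[S:6]1(=O)[CH2:7][CH:1]=[CH:2][C@@H:9]1c1cccc(F)c1>>O=[S:6]=O.Fc1cccc(/[CH:9]=[CH:2]\[CH:1]=[CH2:7])c1`

The two reactions shown share their class: either one, taken from left to right as drawn, is a cheletropic loss of sulfur dioxide from a 3-sulfolene to a diene.

One group separates the two structures: the substituent on C9, a phenoxy group in the phenoxy member and a 3-fluorophenyl group in the 3-fluorophenyl member. The left-hand side of each reaction holds a single molecule, built on a ring of five atoms, one sulfur and four carbons. The sulfur carries two oxygens. Within that ring, S6 is bonded to C7 and to C9, and C1-C2 is drawn as a double bond. The right-hand side of each reaction holds two molecules: sulfur dioxide and an open-chain diene with C7, C1, C2 and C9 in a row. The bonds C7-S6 and C9-S6 break. C7-C1 rises to a double bond, C2-C9 rises to a double bond, and C1-C2 drops to a single bond. The changed group sits directly on C9, an atom whose bonds change, on both sides of each reaction: through its oxygen in the phenoxy member, through a carbon of its benzene ring in the 3-fluorophenyl member. On the left-hand side C9 is the ring carbon bearing the group next to S6; on the right-hand side C9 is the end of the diene that bears it. The fluorine lies further off, at the meta position of that benzene ring.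

Neither kind of energy has structures of its own: structures and harmonic frequencies are those of B3LYP-D3(BJ)/def2-SVP; which member has the lower, that is the more negative, reaction energy is said only for differences above 1.0 kcal/mol; for both members the reaction energy is taken between the separate, relaxed molecules of the two sides, right-hand side less left-hand side; the reaction energies compared come from the single level B3LYP-D3(BJ)/def2-SVP, for the gas phase; the conditions behind a free energy are an ideal gas at 1 atm for each molecule, and 298.15 K; two product molecules have more free motion than the one reactant had, and only the free energy counts that gain of entropy.

In electronic energy the phenoxy member shows a reaction energy of 3.1 kcal/mol, the 3-fluorophenyl member one of 6.3 kcal/mol; the difference comes to 3.2 kcal/mol, and the lower value belongs to the phenoxy member.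

In free energy, -13.8 kcal/mol is computed as the reaction energy of the phenoxy member, -9.8 kcal/mol as that of the 3-fluorophenyl member, so that the phenoxy member lies 4.0 kcal/mol lower.

On paper, the 3-fluorophenyl member's reaction forwards and the phenoxy member's backwards add up to an exchange, whose energy is the 3-fluorophenyl member's reaction energy less the phenoxy member's.

On going from electronic energy to free energy the reaction energy of the phenoxy member shifts by -16.9 kcal/mol, the one of the 3-fluorophenyl member by -16.1 kcal/mol; that takes the difference from +3.2 kcal/mol to +4.0 kcal/mol: a change of 0.8 kcal/mol.

For this class the count runs over 365 pairs, which draw on 285 reactions: a reaction energy shifts by 16.4 kcal/mol in the median, a difference by 0.4 kcal/mol (sizes only); eight in ten differences change by 0.8 kcal/mol at most; ranking is possible in electronic energy for 269 pairs: in free energy the ranking comes out the same in 248, opposite in none, too close to call in 21; this pair is part of that count.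

Given a further pair from this class, the difference in electronic energy serves as the estimate in free energy, to within 0.8 kcal/mol eight times out of ten; of the 269 ranked pairs the ranking survives in 248; single reaction energies are shifted at least twice as much, 16.4 kcal/mol against 0.4 kcal/mol in the median; the accuracy of the harmonic treatment is not what these counts test.

Held against that rule, this pair's difference changes by 0.8 kcal/mol, within the rule's 0.8 kcal/mol; in electronic energy as in free energy, the lower reaction energy belongs to the phenoxy member.

How often such an estimate holds was counted on some computed cases of the class; for further cases it may hold less often.

The electronic reaction energies are better taken from ωB97M-V/def2-TZVP, which on the same geometries gives +11.7 kcal/mol for the phenoxy member and +15.9 kcal/mol for the 3-fluorophenyl member.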